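The drawn structures are `c1c(ccc(F)c1)S(=O)(=O)N1C[C@@H]2CC(N[C@H:7]2CC1)=O.c1cc2c(cc1)C(=O)[N:8]([O:4])C2=O>>Fc1ccc(cc1)S(N1C[C@@H]2CC(N[C:7]2CC1)=O)(=O)=O.c12ccccc1C(=O)[N:8](C2=O)[OH:4]`, and the question is how high the barrier lies and how long the two bonds to H7 are at the transition state.

The reaction is a hydrogen atom transfer to the phthalimide N-oxyl radical.

The substrate is a bicycle: a five-membered lactam fused to a six-membered ring whose nitrogen carries a fluorophenyl sulfonyl group. C7 is a ring-fusion carbon, bonded to the lactam nitrogen and bearing H7. In the phthalimide oxyl, O4 is bonded to N8, which stands between two carbonyl groups. Across the step, C7-H7 breaks and H7-O4 forms.

The forecaster was given the drawings, the bonds that change, the method and the questions, but no number. The forecaster reasoned that the two imide carbonyl groups would make O4 electrophilic. The forecaster thought that the lactam nitrogen would donate electron density into the developing radical at C7, and that this polar match should stabilise the transition state. The forecaster expected the carbon-hydrogen bond broken and the oxygen-hydrogen bond formed to be about equal in strength, so the step should be close to thermoneutral. The forecaster argued that dipolar contacts between the partners would have to be partly reorganised to reach a nearly linear carbon-hydrogen-oxygen arrangement. It reasoned that zero-point loss in the transferring stretch should lower the barrier. The forecaster concluded that a step close to thermoneutral should have a transition state close to central. It expected the shorter natural oxygen-hydrogen bond to leave H7-O4 somewhat shorter than C7-H7 there.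

Now the calculation, in this setting: gas-phase free energy (1 atm, 298 K, low modes after Grimme) is meant, counted from the two partners' complex.

OrbMol v2 (a neural network potential) gave both energies and geometries. The potential aims to copy ωB97M-V with def2-TZVPD. A small network taught on like steps at the potential's target DFT level adjusted the electronic energies and left the geometries unchanged.

This step has an activation barrier of 16.2 kcal/mol. The blind forecast of 13.0 kcal/mol for the barrier turned out 3.2 kcal/mol too low. The barrier starts from one conformer and arrangement of the partners, and a lower one is not ruled out.

Between the two sides stands a reaction energy of 7.6 kcal/mol between the two end minima, with the products together as one complex. At this level and between these minima, the step lies further uphill than the forecaster's guess of close to thermoneutral.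

For N8-O4, the bond at the oxygen that receives H7, the computed lengths are N8-O4 measuring 1.25 Å at the reactant end of the path, N8-O4 measuring 1.32 Å in the transition structure and N8-O4 measuring 1.36 Å at the path's product end.

On the bond that forms, the saddle point shows an H7-O4 length of 1.26 Å in the transition structure, and the forecast of 1.22 Å for H7-O4 turned out 0.04 Å too short. The hydroxy group of the product has an H7-O4 distance of 0.99 Å at the path's end.

The substrate carries a C7-H7 length of 1.09 Å at the path's start. For the bond that breaks, the optimised transition state has a C7-H7 separation of 1.29 Å in the transition structure. The guess of 1.30 Å for C7-H7 was 0.01 Å too long. Thermal terms were taken from the potential without the correction.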